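The forecaster could see the two drawn structures, the bonds that change, the level of theory and the medium; it could see no energy, no distance and no bond order. The reactant `C=C(/[CH:9]=[CH:6]\O)[N:1](C)O` carries on N1 a methyl group and a hydroxyl group, and C6 bears a hydroxyl group of its own and is doubly bonded to C9. In the product `C=C1[CH-:9][C@@H:6](O)[N@+:1]1(C)O` the bond N1-C6 forms. A ring of four atoms closes, N1 carries a formal positive charge, and C9 carries a formal negative charge beside the ring carbon that holds the exocyclic methylene group. C6-C9 drops to a single bond.

The forecaster reasoned that the hydroxyl group on C6 pushes electron density into the double bond, so that the attacked carbon would be a poor electrophile. It thought that the lone pair on N1 would be partly delocalized into the neighbouring double bond and further deactivated by the hydroxyl group on nitrogen. The four-membered ring was expected to impose a poor angle of approach. The forecaster argued that the charges of the product would have no solvent to stabilize them, and that the conjugation of the starting diene would be given up. From all this it expected a very high barrier. The forecaster judged that the product should lie well above the reactant, and that the transition state would therefore already carry much of the charge separation. It expected a late transition state, with the new bond nearer to a full single bond than to a first contact.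

In the calculation, the path has a single stage, and the saddle point has a single imaginary frequency of 509i cm-1. Its geometry shows an N1-C6 distance of 2.01 Å at the transition state, to be set beside an N1-C6 distance of 1.61 Å at the product end of the path. For the electronic structure, the bond orders are of Wiberg's kind, in the IAO basis and the charges are IAO charges, at B3LYP-D3(BJ)/def2-SVP. The saddle point shows a bond order of 0.41 for N1-C6 at the transition state and a bond order of 1.22 for C6-C9. By this count, N1-C6 has covered 53% of the way to its product bond order. The charges begin with N1 with a charge of -0.05 e at the reactant end of the path and C6 with a charge of 0.11 e. The saddle point has N1 with a charge of 0.05 e at the transition state and C6 with a charge of 0.25 e. For the energies a convention is needed: unless something else is named, an energy here is an electronic energy at ωB97M-V/def2-TZVP on geometries from B3LYP-D3(BJ)/def2-SVP in the gas phase, and a barrier is counted from the minimum at the reactant end of the path. The calculation gives a 58.3 kcal/mol barrier in electronic energy above the minimum at the reactant end of the path at ωB97M-V/def2-TZVP//B3LYP-D3(BJ)/def2-SVP in the gas phase. For the ring closure as a whole it gives a reaction energy of 42.4 kcal/mol in electronic energy between the minima at the two ends of the path at ωB97M-V/def2-TZVP//B3LYP-D3(BJ)/def2-SVP in the gas phase.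

Now the guesses, one by one. On the height of the climb, the blind forecast of 52.0 kcal/mol for the barrier in electronic energy above the minimum at the reactant end of the path at ωB97M-V/def2-TZVP//B3LYP-D3(BJ)/def2-SVP in the gas phase came out 6.3 kcal/mol too low. On the forming bond, the blind forecast of 1.80 Å for N1-C6 at the transition state came out 0.21 Å too short. On the place of the saddle point along the path, the blind forecast that the transition state would be late does not hold: this is a central transition state.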